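`C[S:3]CC1CC1.C[CH:9](C)[Br:1]`

Let us start with what stands on the board. On the left, S3 carries a methyl group and a cyclopropylmethyl group, and the three-membered ring is one carbon removed from S3. C9 carries two methyl groups, one hydrogen and Br1. Here is the reaction as drawn: `C[S:3]CC1CC1.C[CH:9](C)[Br:1]>>C[S@@+:3](CC1CC1)[CH:9](C)C.[Br-:1]`. As drawn, from left to right, this step is a bimolecular alkylation of a sulfide by an alkyl halide to a sulfonium salt. Two bonds are on our list: S3-C9 forms and C9-Br1 breaks. On the right, S3 bears three carbons and a positive charge, and Br1 stands alone as bromide.

Now, what would one expect from the structures alone? The forecaster reasoned that a neutral sulfide and a neutral bromide should give a charge-separated pair lying level with or above their complex in electronic energy, and it concluded that the transition state would be late. The forecaster expected the two methyl groups on C9 to stabilise a developing positive charge on that carbon. It reasoned that the breaking of C9-Br1 would run ahead of the forming of S3-C9. The same two methyl groups were expected to hinder backside approach and raise the barrier. The forecaster judged that a neutral nucleophile at a secondary carbon would set the height of the barrier, and it guessed a figure. It pictured one backside displacement with a single transition state and no intermediate, so it concluded that the path would run in one stage.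

We turn to the calculation and fix how its numbers are to be read. Barriers are counted from the complex of the two partners; unless something else is named they are given in electronic energy, in a conductor-like polarizable continuum model of acetonitrile, at B3LYP-D3(BJ)/ma-def2-SVP (with p functions on hydrogen); the geometries were optimised in that medium too. By bond order is meant the Wiberg bond order in the IAO basis.

We now walk the path from the reactant end. The bonds to watch are S3-C9 and C9-Br1: at 26% of the stretch of the path in which the bonds change the electronic energy at B3LYP-D3(BJ)/ma-def2-SVP (with p functions on hydrogen) in a conductor-like polarizable continuum model of acetonitrile is 12.4 kcal/mol above the complex of the two partners, with S3-C9 at 2.93 Å (bond order 0.09), C9-Br1 at 2.46 Å (0.62).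

Where does the transition state lie? The transition state comes at 47% of the stretch of the path in which the bonds change. As for its position, the blind forecast that the transition state would be late does not hold: judged by how far the bond changes have come at the transition state, 46% on average (under 40% early, over 60% late), the transition state is central; the per cent of the stretch says where it lies on the way, which is another measure.

And how high does it stand? The calculation gives a 21.5 kcal/mol barrier in electronic energy above the complex of the two partners at ωB97M-V/def2-TZVP//B3LYP-D3(BJ)/ma-def2-SVP (with p functions on hydrogen) in a conductor-like polarizable continuum model of acetonitrile. Beside it stands a 15.3 kcal/mol barrier in electronic energy above the complex of the two partners at B3LYP-D3(BJ)/ma-def2-SVP (with p functions on hydrogen) in a conductor-like polarizable continuum model of acetonitrile. The blind forecast of 22.0 kcal/mol for the barrier in electronic energy above the complex of the two partners at B3LYP-D3(BJ)/ma-def2-SVP (with p functions on hydrogen) in a conductor-like polarizable continuum model of acetonitrile was 6.7 kcal/mol too high.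

Do the two bonds change together or one after the other? C9-Br1 is further along than S3-C9 at the transition state. For each bond in turn, C9-Br1 is half changed at 39% of the stretch of the path in which the bonds change, and S3-C9 is half changed at 61% of that stretch. The sequence: the blind forecast that C9-Br1 would change before S3-C9 along the path has the numbers leaning in its favour: they put C9-Br1 ahead, though not by enough on every measure for a firm call.

Then we read S3-C9 and C9-Br1 once more: at 99% of the stretch of the path in which the bonds change the electronic energy at B3LYP-D3(BJ)/ma-def2-SVP (with p functions on hydrogen) in a conductor-like polarizable continuum model of acetonitrile is 0.8 kcal/mol below the complex of the two partners, with S3-C9 at 2.04 Å (bond order 0.84), C9-Br1 at 3.20 Å (0.03). The point at 99% of that stretch is not the path's end: its energy stands 9.8 kcal/mol above the minimum at the product end of the path. The step has a -10.6 kcal/mol reaction energy in electronic energy between the minima at the two ends of the path at B3LYP-D3(BJ)/ma-def2-SVP (with p functions on hydrogen) in a conductor-like polarizable continuum model of acetonitrile. At this level, the forecaster's guess that the charge-separated pair would lie level with or above the complex does not hold.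

And the shape of the path? The blind forecast that the path would run in one stage holds: the path has a single stage.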